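For later, the groups at the reacting atoms come straight off the drawing: `O=[c:9]1[o:3][c:1](-c2ccc(-c3cccc(F)c3)cc2)[n:6][s:2]1>>O=[C:9]=[O:3].Fc1cccc(-c2ccc([C:1]#[N+:6][S-:2])cc2)c1`. The step drawn here, read from left to right, is a loss of carbon dioxide from a 1,3,4-oxathiazol-2-one to a nitrile sulfide.

C1 is the ring carbon with the aryl group: a phenyl ring joined at its para position to a second phenyl ring, and that second ring has a fluorine meta to the link between the two rings. C1 has no hydrogen, and its ring neighbours are O3 and N6. C9 is the carbonyl carbon, with an exocyclic oxygen, and its ring neighbours are O3 and S2. N6, S2 and O3 carry no substituents. The ring has five atoms, in the sequence C9, O3, C1, N6, S2. The reactant has no formal charges as drawn.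

Two bonds break: C1-O3 and S2-C9. Cutting both opens the ring into two fragments, one holding C9, O3 and the exocyclic oxygen, the other holding C1, N6, S2 and the aryl group. No bond forms between atoms that were apart in the reactant. In the fragment with C9, C9-O3 rises to a double bond, and C9 now bears two doubly bonded oxygens: this is the carbon dioxide. In the other fragment, C1 is triply bonded to N6 as drawn and keeps the aryl group. N6 is bonded to C1 and S2 and has a formal positive charge. S2 is terminal, bonded to N6 alone, with a formal negative charge.

Geometries from B3LYP-D3(BJ)/def2-SVP; on them electronic energies in the gas phase, barriers from the reactant at its lowest located minimum. This step's barrier is 33.8 kcal/mol at B3LYP-D3(BJ)/def2-SVP and 33.2 kcal/mol at B3LYP-D3(BJ)/def2-TZVP: it moves by -0.6 kcal/mol. Over 97 steps of the class, computed alike, that change has a median of -0.6 kcal/mol; its middle eight tenths run from -0.8 kcal/mol to -0.3 kcal/mol: this step lies inside that span. A next step of this class computed alike: its barrier at B3LYP-D3(BJ)/def2-SVP plus the class's median, give or take 0.3 kcal/mol, is what to expect at B3LYP-D3(BJ)/def2-TZVP: it held in eight of ten or more of these steps. For this step the sum is 33.2 kcal/mol and the barrier at B3LYP-D3(BJ)/def2-TZVP 33.2 kcal/mol: 0.0 kcal/mol apart, within the allowance. With the geometries unchanged, a better level, ωB97M-V/def2-TZVP, gives this step a barrier of 41.5 kcal/mol.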